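`FC(F)(F)/[CH:3]=[CH:1]/[CH:4]=[O:7].C1C[CH:5]=[CH:8]1`

Let us start with what stands on the board. C3 bears the trifluoromethyl group and is double-bonded to C1, C1 is joined to C4, and C4 carries O7 as an aldehyde. C5 and C8 are the two alkene carbons of a four-membered ring, and each of them carries one hydrogen and one ring methylene. We write the step out: `FC(F)(F)/[CH:3]=[CH:1]/[CH:4]=[O:7].C1C[CH:5]=[CH:8]1>>FC(F)(F)[C@H:3]1[CH:1]=[CH:4][O:7][C@H:5]2CC[C@@H:8]12`. As drawn, from left to right, this step is a hetero-Diels-Alder reaction of a heterodiene with an alkene. Two new bonds form, C3-C8 and O7-C5. C1-C4 rises to a double bond, and C3-C1, C4-O7 and C8-C5 each drop to a single bond. At the transition state the reacting atoms form a ring of six atoms, in an endo arrangement.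

How high should this climb be? From the structures the forecaster reasoned that the trifluoromethyl group would pull down the empty orbital of the four-atom component. It also expected the double bond of the four-membered ring to be a good partner, with its filled orbital lying high. Both effects should lower the barrier below that of a plain unsaturated aldehyde with a simple alkene.

Now we need an energy. What follows is electronic energy at ωB97M-V/def2-TZVP on geometries from B3LYP-D3(BJ)/def2-SVP in the gas phase, with each barrier counted from the separated molecules, wherever nothing else is named. For the bare climb the calculation finds a barrier of 18.1 kcal/mol above the separated molecules, in electronic energy at ωB97M-V/def2-TZVP//B3LYP-D3(BJ)/def2-SVP in the gas phase. The blind forecast of 19.0 kcal/mol for the barrier in electronic energy above the separated molecules at ωB97M-V/def2-TZVP//B3LYP-D3(BJ)/def2-SVP in the gas phase lies 0.9 kcal/mol over the calculated value and counts as a hit.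

That is only the bottom rung of a ladder, so we go up it one kind of energy at a time. The next rung is a barrier of 19.8 kcal/mol above the separated molecules, in electronic energy with zero-point energy at ωB97M-V/def2-TZVP//B3LYP-D3(BJ)/def2-SVP in the gas phase. Above it we write a barrier of 18.8 kcal/mol above the separated molecules, in enthalpy at ωB97M-V/def2-TZVP//B3LYP-D3(BJ)/def2-SVP in the gas phase. The rung after that carries a barrier of 32.9 kcal/mol above the separated molecules, in free energy (harmonic, 1 atm) at ωB97M-V/def2-TZVP//B3LYP-D3(BJ)/def2-SVP in the gas phase.

The treatment of low modes after Grimme gives each vibration an entropy between that of a harmonic oscillator and that of a free rotor, closer to the rotor the softer the vibration, while zero-point energy and enthalpy stay harmonic. With it the board shows a barrier of 33.2 kcal/mol above the separated molecules, in free energy (low modes after Grimme, 1 atm) at ωB97M-V/def2-TZVP//B3LYP-D3(BJ)/def2-SVP in the gas phase. Switching the standard state brings us to a barrier of 31.0 kcal/mol above the separated molecules, in free energy (harmonic, 1 M) at ωB97M-V/def2-TZVP//B3LYP-D3(BJ)/def2-SVP in the gas phase. Its counterpart is a barrier of 31.3 kcal/mol above the separated molecules, in free energy (low modes after Grimme, 1 M) at ωB97M-V/def2-TZVP//B3LYP-D3(BJ)/def2-SVP in the gas phase.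

So far our zero has been the separated molecules. But the two partners can also meet in a complex, and that minimum is a starting point of its own. From there the calculation has a barrier of 20.9 kcal/mol above the complex of the two partners, in electronic energy at ωB97M-V/def2-TZVP//B3LYP-D3(BJ)/def2-SVP in the gas phase. The same zero serves for a barrier of 23.9 kcal/mol above the complex of the two partners, in free energy (low modes after Grimme, 1 atm) at ωB97M-V/def2-TZVP//B3LYP-D3(BJ)/def2-SVP in the gas phase. Counted from the complex of the two partners the barrier in electronic energy at B3LYP-D3(BJ)/def2-SVP in the gas phase is 5.4 kcal/mol higher than counted from the separated molecules. One caution: in a basis of this size each partner borrows the other's basis functions once the two are close, which lowers the complex and the transition state by a few kcal/mol against the separated molecules (basis-set superposition).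

Where does the step lead? For the reaction energy the forecaster reasoned that trading two pi bonds for two sigma bonds should run downhill. It thought that losing the carbonyl would cost some of that, and it expected relief in the four-membered ring to add further driving force.

The step has a reaction energy of -40.7 kcal/mol between the separate, relaxed molecules of the two sides, in electronic energy at ωB97M-V/def2-TZVP//B3LYP-D3(BJ)/def2-SVP in the gas phase. The blind forecast of -29.0 kcal/mol for the reaction energy in electronic energy between the separate, relaxed molecules of the two sides at ωB97M-V/def2-TZVP//B3LYP-D3(BJ)/def2-SVP in the gas phase lies 11.7 kcal/mol over the calculated value. We also note a reaction energy of -37.9 kcal/mol between the minima at the two ends of the path, in electronic energy at ωB97M-V/def2-TZVP//B3LYP-D3(BJ)/def2-SVP in the gas phase. The board ends with a reaction energy of -36.7 kcal/mol between the minima at the two ends of the path, in electronic energy at B3LYP-D3(BJ)/def2-SVP in the gas phase.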